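Which bonds have to be made and which have to be broken? To answer that, read the drawing: `O=C[C:8](/[CH:2]=[CH:1]\[CH:7]=[CH2:9])=[C:4]=[O:6]>>O=C[C:8]1=[CH:2][CH:1]=[CH:7][CH2:9][C:4]1=[O:6]`. One bond has to be made, C4-C9, and none is drawn as broken outright. Which atoms meet? C9 is the methylene end of the chain, and C4 is the central carbon of the ketene unit, the one that carries O6. Now trace the rest of the chain. Starting from C9, you find a double bond at C7-C9, a single bond at C1-C7, a double bond at C2-C1, a single bond at C8-C2, and then a double bond at C4-C8. Close C4-C9 and each of those links changes. C7-C9 drops to a single bond. C1-C7 rises to a double bond. C2-C1 drops to a single bond. C8-C2 rises to a double bond. C4-C8 drops to a single bond. Does the tally balance? Three carbon-carbon double bonds stand on the left; two stand on the right, beside one new carbon-carbon single bond, so every pair of electrons has a place. What about the oxygens? C4-O6 is drawn double on both sides of the arrow, and the formyl group stays on C8 on both sides. Does any hydrogen travel? No: C9 is a methylene on both sides, and C2, C1 and C7 each carry one hydrogen on both sides. Check the stereo marks as well: the drawing puts C8 and C7 on the same side of the C2-C1 double bond. What comes out? Walk round the product: C4, C8, C2, C1, C7, C9 and back to C4. You now have a six-membered ring as drawn, a cyclic ketone with a formyl group on the carbon next to the carbonyl. How high is the barrier to this closure?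

Energies are electronic, at B3LYP-D3(BJ)/def2-SVP; the barrier is counted from the minimum at the reactant end of the path; each number in a solvent rests on single points at the gas-phase geometries and is set against the gas phase; 0.5 kcal/mol or less counts as about the same. The calculation gives a barrier of 6.0 kcal/mol in the gas phase. The conductor-like model lowers the barrier by 0.6 kcal/mol in acetonitrile and lowers it by 0.3 kcal/mol in toluene: the second counts as about the same as in the gas phase. SMD lowers the barrier by 0.7 kcal/mol in acetonitrile and lowers it by 0.6 kcal/mol in toluene. For each solvent the two continuum models, the conductor-like one and SMD, give barriers within 0.5 kcal/mol of each other. By charge is meant the IAO charge. The labelled atoms as drawn are the ketene carbons C4 and C8, the ketene oxygen O6, and the chain carbons C2, C1, C7 and C9; at them C4-C9 forms, C8-C2 and C1-C7 rise to double bonds, C4-C8, C2-C1 and C7-C9 drop to single bonds, and C4-O6 is drawn double on both sides. The labelled atoms bear about as much charge, whatever its sign, at the transition state as at the reactant end of the path. Of every 100 steps computed alike whose labelled atoms bear about as much charge, signs aside, at the transition state, acetonitrile in the conductor-like model lowers the barrier in 51, leaves it about the same in 33 and raises it in 16: this step is one of the 51 with the lower barrier; in SMD acetonitrile lowers this step's barrier.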